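I start with the drawing, as I do with any new pair of substrates. On the ketene `O=[C:5]=[C:2](F)F`, two fluorines sit on C2, and C2 is doubly bonded to C5, the carbon that carries the oxygen. The alkyne `COC(OC)[C:8]#[C:6]C(F)(F)F` has a different group at each end of its triple bond. C6 bears a trifluoromethyl group. C8 bears a carbon with two methoxy groups and one hydrogen on it, the acetal carbon. So the two alkyne carbons are easy to tell apart on the page, and so are the two ketene carbons.

The product is `COC(OC)[C:8]1=[C:6](C(F)(F)F)[C:2](F)(F)[C:5]1=O`. It has a four-membered ring with a ketone in it. The ring runs C2, C5, C8, C6 and back to C2. The two fluorines stay on C2, the oxygen stays on C5, the trifluoromethyl group stays on C6, and the acetal carbon stays on C8. As drawn, from left to right, this step is a [2+2] cycloaddition of a ketene with an alkyne to a cyclobutenone.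

Two bonds form: C2-C6 and C5-C8. The fluorine-bearing carbon of the ketene ends up joined to the carbon with the trifluoromethyl group, and the carbonyl carbon ends up joined to the carbon with the acetal. C2-C5 drops to a single bond. C8-C6 is triple in the alkyne and double in the ring.

Energies are given in electronic energy at B3LYP-D3(BJ)/def2-SVP in the gas phase and a barrier is counted from the complex of the two partners, unless something else is named. Charges are IAO charges and bond orders are Wiberg bond orders in the IAO basis. The bonds to watch are C2-C6 and C5-C8. In the calculation, 2% into the stretch of the path in which the bonds change, the electronic energy at B3LYP-D3(BJ)/def2-SVP in the gas phase stands at 9.2 kcal/mol above the complex of the two partners; C2-C6 is 2.95 Å long (bond order 0.02), C5-C8 is 2.36 Å long (0.10).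

Where does the transition state lie? The transition state lies at 14% of the stretch of the path in which the bonds change. The climb to that point comes to a barrier of 12.3 kcal/mol in electronic energy above the complex of the two partners at B3LYP-D3(BJ)/def2-SVP in the gas phase. Beside it stands a barrier of 15.6 kcal/mol in electronic energy above the complex of the two partners at ωB97M-V/def2-TZVP//B3LYP-D3(BJ)/def2-SVP in the gas phase.

Which of the two new bonds has come further at that point? C5-C8 is further along than C2-C6 at the transition state. And how far have the bond changes come overall? Judged by how far the bond changes have come at the transition state, 21% on average (under 40% early, over 60% late), the transition state is early; the per cent of the stretch says where it lies on the way, which is another measure.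

Do C2-C6 and C5-C8 change together or one after the other? Along the path C2-C6 lags behind C5-C8. C5-C8 has made half of its change by 18% of the stretch of the path in which the bonds change, and C2-C6 has made half of its change by 65% of that stretch. The path runs in two stages through a single transition state, with no minimum between them.

Now C2-C6 and C5-C8 once more. 98% into the stretch of the path in which the bonds change, the electronic energy at B3LYP-D3(BJ)/def2-SVP in the gas phase stands at 32.3 kcal/mol below the complex of the two partners; C2-C6 is 1.66 Å long (bond order 0.88), C5-C8 is 1.49 Å long (0.95). At 98% of that stretch the path is not yet at its end: the energy there lies 34.7 kcal/mol above the minimum at the product end of the path. The calculation gives a -67.0 kcal/mol reaction energy in electronic energy between the minima at the two ends of the path at B3LYP-D3(BJ)/def2-SVP in the gas phase.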